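Which bonds change in the step `O=[C:7]1[C@@H:6]2C[C@H](c3cccc(Cl)c3)[C@@H:3]([CH:8]=[CH:1]2)[O:2]1>>O=[C:7]=[O:2].Clc1cccc([C@H]2C[CH:6]=[CH:1][CH:8]=[CH:3]2)c1`, and what barrier does the step carry?

The step drawn here, read from left to right, is a retro-Diels-Alder loss of carbon dioxide from the bicyclic adduct of a 2-pyrone and an alkene.

Two bonds break, C6-C7 and C3-O2, and none forms. The reactant is a bicyclic lactone with C6 and C3 as its bridgeheads, each bearing one hydrogen. Three two-atom bridges link these bridgeheads: C7 with O2, C1 with C8, and an unlabelled methylene carbon with an unlabelled methine carbon. C7, bonded to C6, is the carbonyl carbon of the lactone, and O2, its ring oxygen, is bonded to C3. C1 stands on C6 and C8 on C3, and C1-C8 is the double bond of this bridge, with one hydrogen on each of its carbons. The methylene carbon stands on C6; the methine carbon stands on C3 and bears a meta-chlorophenyl group. On the product side, C7 leaves with both its oxygens as carbon dioxide, in which O2-C7 rises to a double bond. The six-membered carbon ring that remains is a cyclohexadiene: C6-C1 rises to a double bond, C8-C3 rises to a double bond, and C1-C8 drops to a single bond. The two double bonds of this diene are joined through C1-C8, and the ring carbon bearing the meta-chlorophenyl group lies between C3 and the methylene carbon.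

Each barrier stands above the reactant at its lowest located minimum; all barriers rest on electronic energies from B3LYP-D3(BJ)/def2-SVP; the structures are the gas-phase ones throughout, and a solvent model is laid on them in single-point calculations. This step's barrier is 32.9 kcal/mol in the gas phase and 31.0 kcal/mol in a conductor-like polarizable continuum model of acetonitrile; that makes a shift of -1.9 kcal/mol. Across the 400 steps counted in this class, the median shift of the barrier is -1.8 kcal/mol; eight of ten lie between -2.4 kcal/mol and -0.8 kcal/mol; this step belongs to those counted and lies within that span. Turning to a further step of this class, take 1.8 kcal/mol off the value in the gas phase, and the result estimates that step's barrier in the conductor-like model of acetonitrile, the margin being 1.0 kcal/mol, the farthest that the span runs from its median; that margin is on the change of medium alone; with 1.0 kcal/mol of margin on 1.8 kcal/mol, eight cases of ten share the sign of the shift, while its size runs from -2.4 kcal/mol to -0.8 kcal/mol. For the step at hand, 32.9 kcal/mol less 1.8 kcal/mol gives 31.1 kcal/mol; the barrier computed in the conductor-like model of acetonitrile is 31.0 kcal/mol; the two lie 0.1 kcal/mol apart, inside the margin; had nothing been taken off, 1.9 kcal/mol would lie between the two. B3LYP-D3(BJ)/def2-SVP puts this step's gas-phase barrier too low: on the same geometries ωB97M-V/def2-TZVP gives 40.5 kcal/mol.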